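Student: How high is the barrier of this hydrogen shift, and from where is it counted?

Look at the drawn structures before any number. In `c1coc([CH2:5]/[CH:1]=[CH:8]\[CH:9]=[CH2:2])n1` the carbon C5 is a saturated carbon that carries the oxazole ring on one side and the chain on the other. From C5 the chain runs through C1, C8 and C9 to the terminal methylene carbon C2. The hydrogen H5 sits on C5. In `c1coc(/[CH:5]=[CH:1]/[CH:8]=[CH:9]\[CH3:2])n1` the same hydrogen sits on C2, which is now a methyl group. So H5-C5 breaks and H5-C2 forms. C5-C1 rises to a double bond and C8-C9 rises to a double bond. C1-C8 drops to a single bond and C9-C2 drops to a single bond. The diene now stands next to the ring.

From the structures alone, a forecaster reasoned as follows. The forecaster pictured a plain pentadiene hydrogen shift as its reference and asked what the ring on C5 would do. It reasoned that the ring could spread out the character that develops on C5 and should weaken the breaking bond slightly. The barrier was therefore expected to lie somewhat under that of an unsubstituted chain. For the reaction energy, the forecaster argued that the product should profit from a diene conjugated with the ring and from alkenes with further substituents. Against that it expected a mild cost from the methyl group standing cis to the chain. On balance the product was expected to lie clearly under the reactant.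

Now the numbers need a convention: the level is ωB97M-V/def2-TZVP//B3LYP-D3(BJ)/def2-SVP in the gas phase and the energies are given in electronic energy, unless something else is named; a barrier is counted from the reactant at its lowest located minimum. With that fixed, the shift of H5 has a barrier in electronic energy above the reactant at its lowest located minimum at ωB97M-V/def2-TZVP//B3LYP-D3(BJ)/def2-SVP in the gas phase that comes to 35.1 kcal/mol. The blind forecast of 32.0 kcal/mol for the barrier in electronic energy above the reactant at its lowest located minimum at ωB97M-V/def2-TZVP//B3LYP-D3(BJ)/def2-SVP in the gas phase lies 3.1 kcal/mol under the calculated value. For the two sides of the step the calculation finds a -5.7 kcal/mol reaction energy in electronic energy between the separate, relaxed molecules of the two sides at ωB97M-V/def2-TZVP//B3LYP-D3(BJ)/def2-SVP in the gas phase. As to that energy, the blind forecast of -9.0 kcal/mol for the reaction energy in electronic energy between the separate, relaxed molecules of the two sides at ωB97M-V/def2-TZVP//B3LYP-D3(BJ)/def2-SVP in the gas phase lies 3.3 kcal/mol under the calculated value.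

The starting point of the count is your second question. Following the path back from the saddle point leads to a minimum of its own, and counting from it yields a barrier in electronic energy above the minimum at the reactant end of the path at ωB97M-V/def2-TZVP//B3LYP-D3(BJ)/def2-SVP in the gas phase that comes to 32.7 kcal/mol.

Next comes the level of theory, with the geometries kept as they are: on the geometries optimised at B3LYP-D3(BJ)/def2-SVP, the saddle point's and those of the minima on both sides, the barrier in electronic energy above the reactant at its lowest located minimum in the gas phase comes to 30.2 kcal/mol at B3LYP-D3(BJ)/def2-SVP, 34.3 kcal/mol at M06-2X/6-311+G(d,p), 34.5 kcal/mol at M06-2X/def2-TZVP, 29.6 kcal/mol at PBE0-D3(BJ)/def2-TZVP and 35.1 kcal/mol at ωB97M-V/def2-TZVP. Against the geometry's own level, in electronic energy in the gas phase, the change from B3LYP-D3(BJ)/def2-SVP to M06-2X/def2-TZVP//B3LYP-D3(BJ)/def2-SVP raises the barrier, counted from the reactant at its lowest located minimum, by 4.3 kcal/mol. For another functional, in electronic energy in the gas phase, the change from B3LYP-D3(BJ)/def2-SVP to PBE0-D3(BJ)/def2-TZVP//B3LYP-D3(BJ)/def2-SVP moves the barrier, counted from the reactant at its lowest located minimum, by 0.7 kcal/mol, which counts as about the same.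

The medium comes at the end. For the polar solvent, going from the gas phase to the SMD (solvation model based on density) continuum model of acetonitrile at B3LYP-D3(BJ)/def2-SVP, in electronic energy, moves the barrier, counted from the reactant at its lowest located minimum, by 0.1 kcal/mol, which counts as about the same. For the other one, going from the gas phase to the SMD (solvation model based on density) continuum model of toluene at B3LYP-D3(BJ)/def2-SVP, in electronic energy, moves the barrier, counted from the reactant at its lowest located minimum, by 0.1 kcal/mol, which counts as about the same.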